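The forecaster could see the structures and which bonds change, and could see no energy, no length and no charge from the calculation. The drawing was this: `C[N:3]=[N+:2]=[N-:5].CN(C)[C:1]#[C:8]C>>CN(C)[c:1]1[n:5][n:2][n:3](C)[c:8]1C`.

The step drawn here, read from left to right, is a 1,3-dipolar cycloaddition of an azide to an alkyne.

Partner A is `C[N:3]=[N+:2]=[N-:5]`, which bears N2, N3 and N5, and partner B is `C[C:8]#[C:1]N(C)C`, which bears C1 and C8. N3 carries a methyl group, C8 carries a methyl group and C1 carries a dimethylamino group. Two bonds form, N3-C8 and N5-C1. The product holds a five-membered ring of three nitrogens and two carbons.

The forecaster reasoned that the dimethylamino group on C1 would push electron density onto C8. It reasoned that C1 would then carry some positive character. The forecaster judged N5 to be the end with the available lone pair, and it mistook N3 for the electrophilic end, though in an azide the substituted nitrogen is the nucleophilic end and the terminal nitrogen the electrophilic one. From that mistaken premise the forecaster argued that N5 meeting C1 would be a good match, but it thought C8 meeting N3 would be a poorer one. The forecaster expected a barrier pushed up by this poorer match and eased by the strong polarization of partner B. The forecaster expected the supposedly well matched bond N5-C1 to be the shorter of the two at the transition state, with N3-C8 the longer one. The forecaster concluded that the transition state would sit at a central position on the path.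

Now to the calculation, beginning with the height of the climb. Here the level is ωB97X-D/def2-TZVP//B3LYP-D3(BJ)/def2-SVP in the gas phase, energies are told in electronic energy and a barrier is measured from the complex of the two partners, save where something else is named. On the geometries optimised at B3LYP-D3(BJ)/def2-SVP, the saddle point's and those of the minima on both sides, the barrier in electronic energy above the complex of the two partners in the gas phase comes to 24.5 kcal/mol at B3LYP-D3(BJ)/def2-SVP, 24.2 kcal/mol at B3LYP/6-31G(d), 28.2 kcal/mol at M06-2X/6-31G(d), 31.6 kcal/mol at M06-2X/def2-TZVP and 30.9 kcal/mol at ωB97X-D/def2-TZVP. The blind forecast of 22.0 kcal/mol for the barrier in electronic energy above the complex of the two partners at ωB97X-D/def2-TZVP//B3LYP-D3(BJ)/def2-SVP in the gas phase lies 8.9 kcal/mol under the calculated value.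

Counting from one end of the path to the other, the step has a reaction energy that comes to -71.1 kcal/mol in electronic energy between the minima at the two ends of the path at ωB97X-D/def2-TZVP//B3LYP-D3(BJ)/def2-SVP in the gas phase.

How much does the medium move the climb? The barrier, counted from the complex of the two partners, moves by 0.4 kcal/mol on the way from the gas phase into the SMD (solvation model based on density) continuum model of acetonitrile, at B3LYP-D3(BJ)/def2-SVP, in electronic energy: the two values count as about the same.

The saddle point comes next. The optimised structure has N3-C8 measuring 2.18 Å at the transition state. The forecast of 2.35 Å for N3-C8 is 0.17 Å longer than the calculated value. For the other new bond it has N5-C1 measuring 2.24 Å. The forecast of 2.05 Å for N5-C1 is 0.19 Å shorter than the calculated value. N5-C1 at the transition state, 2.24 Å, is longer than N3-C8, 2.18 Å. At the other end of the path the ring has N3-C8 measuring 1.37 Å at the product end of the path and N5-C1 measuring 1.36 Å.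

Next, the frontier orbitals of the two partners. The gap from the HOMO of partner A to the LUMO of partner B at B3LYP-D3(BJ)/def2-SVP, 8.5 eV, is larger than the gap from the HOMO of partner B to the LUMO of partner A at B3LYP-D3(BJ)/def2-SVP, 4.5 eV.

The last question is where the saddle point stands along the path. Charges are IAO charges and bond orders are Wiberg bond orders in the IAO basis, at B3LYP-D3(BJ)/def2-SVP. The two new bonds show N3-C8 with a bond order of 0.28 at the transition state and N5-C1 with a bond order of 0.27. In the bonds already drawn, the structure has C8-C1 with a bond order of 2.38, N3-N2 with a bond order of 1.44 and N2-N5 with a bond order of 2.08. Between the partners, partner B has given up 0.08 e of charge at the transition state. N3-C8 has made 23% of its change in bond order at the transition state, and N5-C1 has made 21% of its change in bond order. On average the two forming bonds stand at 22% of their change in bond order. The blind forecast that the transition state would be central does not hold: the saddle point is early.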